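`C[C@H](CO)[C@]1(C)SC(N[C@H]2C[C@H]3C[C@@H]2C[C:5]3=[O:6])=NC1=O.[IrH+:1]<-1<-2<-3<-4<-5([O:2]CC[NH:7]5C)<-[cH]5[cH]1[cH]4[cH-]3[cH]25`

Next to the metal Ir1 sit a carbon ring, the oxygen O2, the nitrogen N7 and the hydrogen H1; a carbon chain links O2 to N7, and N7 also carries a methyl group and H7. Here is the step: `C[C@H](CO)[C@]1(C)SC(N[C@H]2C[C@H]3C[C@@H]2C[C:5]3=[O:6])=NC1=O.[IrH+:1]<-1<-2<-3<-4<-5([O:2]CC[NH:7]5C)<-[cH]5[cH]1[cH]4[cH-]3[cH]25>>C[C@H](CO)[C@]1(C)SC(N[C@H]2C[C@H]3C[C@@H]2C[C@H:5]3[OH:6])=NC1=O.[Ir+:1]1<-2<-3<-4<-5(<-[cH-]6[cH]5[cH]2[cH]4[cH]36)[N:7](C)CC[O:2]1`

In the starting complex Ir1 holds cyclopentadienyl and an amino alkoxide. The source of coordinates and energies is a neural network potential, OrbMol v2. The charges drawn on the metal and on its ring cancel, and the complex is neutral. The step is the reduction of a carbonyl group by an iridium hydride and the amine bound beside it. The two drawn molecules form one complex at the start and at the end. The other partner is a bridged bicyclic ketone, with C5 bonded to O6, and an amino link ties its cage to a ring holding sulfur. As the drawing has it, C5-H1 and O6-H7 form, and Ir1-H1 and N7-H7 break.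

The forecaster was given the drawing, the kind of step, the method and a note on the starting form, but no number. The forecaster saw a saturated iridium centre whose ring and alkoxide pushed electron density onto the metal, which made H1 hydridic, while coordination acidified the amine proton H7. It pictured hydride and proton crossing together to the ketone, with no need for the ketone to hold the metal, from a start in which a hydrogen bond joined N7-H7 to O6. It judged that the strained cage gained relief as C5 turned tetrahedral, that the cage limited approach to one face, and that the moving proton offset charge separation at the transition state, and it settled on a modest barrier. For the end of the step it weighed a lost metal-hydride bond and lost saturation against a new alcohol, released strain, nitrogen donation into the vacant metal orbital and a hydrogen bond from the alcohol, and it settled on a step slightly uphill. It took the saddle point as hydride-led and moderately central, with C5-H1 still long and Ir1-H1 stretched.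

OrbMol v2 was fitted to ωB97M-V/def2-TZVPD, and a small network taught at that level on similar steps corrected its electronic energies. Electronic energies include no zero-point energy, while a hydrogen moves in this step. The scale is gas-phase electronic energy, from the starting minimum. The step faces a 20.5 kcal/mol barrier. The barrier is counted from one arrangement and conformer of the partners, and a lower one may exist. The guess for the barrier, 10.0 kcal/mol, turned out 10.5 kcal/mol too low. The step ends 4.2 kcal/mol above its start, which leaves 16.3 kcal/mol for the reverse step. On end minus start the forecaster offered 1.0 kcal/mol, which is 3.2 kcal/mol too low. Only this step of the cycle was calculated.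

At the saddle point the hydride lies nearer to carbon than to the metal but still bridges both, and the proton is on the move. Ir1-H1 is 1.59 Å in the reactant form and 1.84 Å in the transition state. The guess for Ir1-H1 in the transition state, 1.73 Å, ended up 0.11 Å too short. C5-H1 is 1.23 Å at the transition state and 1.10 Å in the product form. The forecast of 1.50 Å for C5-H1 at the saddle point lay 0.27 Å too long. The angle Ir1-H1-C5 measures 154° in the transition structure. N7-H7 moves from 1.02 Å in the reactant form to 1.21 Å at the transition state. O6-H7 is 0.97 Å in the product form. The saddle-point length of O6-H7 is left out, as the method fixes it less well. In the reactant form O6-C5 is 1.21 Å, at the saddle point 1.32 Å, in the product form 1.41 Å. Ir1-N7 reads 2.08 Å at the transition state, against 2.14 Å in the reactant form and 1.93 Å in the product form, and Ir1-O2 moves from 2.05 Å in the reactant form to 2.00 Å at the saddle and to 1.97 Å in the product form.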